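`CCC[N-:8]/[N+:2](C)=[N:5]/C.CC(=O)[C:6]#[CH:9]`

The propyl group sits on N8, which bears the formal negative charge. The central N2 carries a methyl group and the formal positive charge, and it is double-bonded to N5, which carries a second methyl group. On the alkyne, the acetyl group sits on C6 and a hydrogen on C9. The step as drawn is `CCC[N-:8]/[N+:2](C)=[N:5]/C.CC(=O)[C:6]#[CH:9]>>CCC[N:8]1[N:2](C)[N:5](C)[CH:9]=[C:6]1C(C)=O`. As drawn, from left to right, this step is a 1,3-dipolar cycloaddition of an azimine to an alkyne. N5-C9 and N8-C6 form, and the product holds a ring of five atoms: N8, N2, N5, C9 and C6. C9-C6, a triple bond as drawn, is a double bond in that ring, and N2-N5 drops from a double to a single bond.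

The forecaster reasoned that the dipole was an unusually high-energy species. It expected the charged N8 end to be strongly nucleophilic. The forecaster thought the acetyl group would polarize the triple bond and make C9 the natural electrophilic end. Pairing N8 with C6 should therefore run against that polarity and cost somewhat more than the opposite orientation. The forecaster judged that the reactivity of the dipole would outweigh this cost. For the overall energy change, two strong sigma bonds would form at the expense of one alkyne pi bond and the weak pi system of the dipole. Repulsion among the three adjacent nitrogens was thought to hold back part of that gain. The forecaster concluded that discharging the nitrogen chain would still carry the step strongly toward the product.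

What follows is electronic energy at ωB97M-V/def2-TZVP on geometries from B3LYP-D3(BJ)/def2-SVP in the gas phase wherever nothing else is named, with each barrier counted from the separated molecules. The calculation arrives at a barrier of 16.7 kcal/mol in electronic energy above the separated molecules at ωB97M-V/def2-TZVP//B3LYP-D3(BJ)/def2-SVP in the gas phase. The blind forecast of 12.0 kcal/mol for the barrier in electronic energy above the separated molecules at ωB97M-V/def2-TZVP//B3LYP-D3(BJ)/def2-SVP in the gas phase lies 4.7 kcal/mol under the calculated value.

Zero-point energy is the vibrational energy that a molecule retains even at absolute zero. With this term, the saddle point stands at a barrier of 18.1 kcal/mol in electronic energy with zero-point energy above the separated molecules at ωB97M-V/def2-TZVP//B3LYP-D3(BJ)/def2-SVP in the gas phase. The next kind of energy brings a barrier of 17.8 kcal/mol in enthalpy above the separated molecules at ωB97M-V/def2-TZVP//B3LYP-D3(BJ)/def2-SVP in the gas phase. The next rung of the ladder is a barrier of 30.4 kcal/mol in free energy (harmonic, 1 atm) above the separated molecules at ωB97M-V/def2-TZVP//B3LYP-D3(BJ)/def2-SVP in the gas phase. The low modes receive their own treatment in a barrier of 31.4 kcal/mol in free energy (low modes after Grimme, 1 atm) above the separated molecules at ωB97M-V/def2-TZVP//B3LYP-D3(BJ)/def2-SVP in the gas phase. The other standard state gives a barrier of 28.5 kcal/mol in free energy (harmonic, 1 M) above the separated molecules at ωB97M-V/def2-TZVP//B3LYP-D3(BJ)/def2-SVP in the gas phase. With both choices applied, the calculation has a barrier of 29.5 kcal/mol in free energy (low modes after Grimme, 1 M) above the separated molecules at ωB97M-V/def2-TZVP//B3LYP-D3(BJ)/def2-SVP in the gas phase.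

The path ends in the ring `CCCN1C(C(C)=O)=CN(C)N1C`. Its end points show a reaction energy in electronic energy between the minima at the two ends of the path at ωB97M-V/def2-TZVP//B3LYP-D3(BJ)/def2-SVP in the gas phase that comes to -54.7 kcal/mol. The geometry method shows a reaction energy in electronic energy between the minima at the two ends of the path at B3LYP-D3(BJ)/def2-SVP in the gas phase that comes to -55.2 kcal/mol. The separate molecules show a reaction energy in electronic energy between the separate, relaxed molecules of the two sides at ωB97M-V/def2-TZVP//B3LYP-D3(BJ)/def2-SVP in the gas phase that comes to -59.9 kcal/mol. The blind forecast of -45.0 kcal/mol for the reaction energy in electronic energy between the separate, relaxed molecules of the two sides at ωB97M-V/def2-TZVP//B3LYP-D3(BJ)/def2-SVP in the gas phase lies 14.9 kcal/mol over the calculated value.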